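The 4-(trifluoromethyl)phenyl member: `C[C:4](=[O:9])/[CH:8]=[C:2](/c1ccc(C(F)(F)F)cc1)[CH3:3]>>C/[C:4]([OH:9])=[CH:8]/[C:2](c1ccc(C(F)(F)F)cc1)=[CH2:3]`. The trifluoromethyl member: `C[C:4](=[O:9])/[CH:8]=[C:2](/C(F)(F)F)[CH3:3]>>C/[C:4]([OH:9])=[CH:8]/[C:2](C(F)(F)F)=[CH2:3]`.

The two reactions drawn here belong to one class: read from left to right, each is a [1,5] sigmatropic shift of hydrogen from a methyl group, cis to the carbonyl group, to the oxygen of an enone or enal, giving a dienol.

Same in both: the chain of atoms and the labels on it. C4 is the carbonyl carbon, with O9 as its oxygen and an unlabelled methyl group as its other substituent. C4 is joined to C8, a carbon carrying one hydrogen, and C8 is double-bonded to C2. C2 carries the methyl carbon C3, and H3 is the one hydrogen of that methyl group that changes partner.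

As drawn, H3-O9 forms and H3-C3 breaks. Those are the only two bonds made or broken. The rest of the change is a reshuffling of double bonds along the chain: C3-C2 rises to a double bond, C8-C4 rises to a double bond, C2-C8 drops to a single bond and C4-O9 drops to a single bond.

The one group that differs stands on C2. In the 4-(trifluoromethyl)phenyl member, C2 carries a benzene ring with a trifluoromethyl group para to C2. In the trifluoromethyl member, C2 carries the trifluoromethyl group directly. C2 is bonded to C3, the carbon that gives up H3, and C2 is in neither H3-O9 nor H3-C3. The group stays on C2 throughout.

Each product is a dienol: O9 and H3 make a hydroxyl group on C4, and C3 is a methylene end on C2.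

Two barriers that lie 1.0 kcal/mol or less apart count as too close to call; each structure is optimised at B3LYP-D3(BJ)/def2-SVP, and the harmonic frequencies are computed on it at the same level; the level B3LYP-D3(BJ)/def2-SVP and the gas phase hold for every barrier here; for either member a barrier is the height above the reactant at its lowest located minimum; the free energies are for 298.15 K, each molecule taken as an ideal gas at 1 atm.

In electronic energy one finds a barrier of 26.3 kcal/mol for the 4-(trifluoromethyl)phenyl member and of 29.3 kcal/mol for the trifluoromethyl member, a gap of 3.0 kcal/mol with the 4-(trifluoromethyl)phenyl member as the lower.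

In free energy the calculation gives 25.4 kcal/mol for the 4-(trifluoromethyl)phenyl member and 27.1 kcal/mol for the trifluoromethyl member; between the two lies a gap of 1.7 kcal/mol, the 4-(trifluoromethyl)phenyl member being the lower.

The change from electronic energy to free energy moves the 4-(trifluoromethyl)phenyl member's barrier by -0.9 kcal/mol and the trifluoromethyl member's by -2.2 kcal/mol; the gap, the trifluoromethyl member's barrier less the 4-(trifluoromethyl)phenyl member's, goes from +3.0 kcal/mol to +1.7 kcal/mol: a move of 1.3 kcal/mol.

Among 75 counted pairs that 67 reactions of the class form, by size, the median move is 1.5 kcal/mol for a barrier and 0.3 kcal/mol for a gap, and eight gaps of ten move by 0.6 kcal/mol or less; of the 28 pairs whose gap is called in electronic energy, the order is kept in free energy by 22, turned round by none and too close to call for 6; this pair is one of those counted.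

With a further pair of the class in view, take the gap in electronic energy as the estimate of the gap in free energy, usually to within 0.6 kcal/mol; against a gap's 0.3 kcal/mol, a barrier's own median move is 1.5 kcal/mol: twice as much or more; the 0.6 kcal/mol comes from the spread of the gaps' moves and holds nothing of the error of the harmonic treatment.

For this pair the gap's move is 1.3 kcal/mol: beyond the 0.6 kcal/mol of eight in ten; the pair's order holds: the 4-(trifluoromethyl)phenyl member has the lower barrier in electronic energy and in free energy.

How often such an estimate holds was counted on some computed cases of the class; for further cases it may hold less often.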